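The forecaster reasoned that `C/[N:1]=[N:6]/O[C:7](N)=[O:2]` can reach `C[N:1]1[O:2][C:7]2(N)O[N:6]12` only if two double bonds close onto each other across a ring of four reacting atoms. The drawn structures show what has to happen. N6 is joined to N1 by a double bond and carries the ester oxygen, which in turn is bonded to C7. C7 bears the amino group and the double bond to O2. In the product C7-N6 is a new bond and N1-O2 is a new bond. The four-membered ring so made holds N1, O2, C7 and N6. C7 and N6 are already linked through the ester oxygen, so the same closure also makes a three-membered ring, and the two rings share one edge.

The forecaster argued that both small rings would be costly and that both double bonds would be used up. It reasoned that the amino group on C7 would give up its conjugation with the carbonyl group. The forecaster concluded that the product should stand well above the reactant in energy. It thought that a closure of this kind would lack a good orbital pathway, and it expected the open chain to have to fold into a cage. On the strength of this the forecaster expected a barrier beyond that of ordinary pericyclic steps. The forecaster inferred that a saddle point on the way to such a product should be late, with both new bonds already substantially made.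

On the two lengths the forecaster reasoned separately. It judged that the closure between C7 and N6 should be the easier one, since it thought of the two atoms as close neighbours through the ester oxygen. The forecaster pictured the carbonyl carbon as electrophilic and N6 as the bearer of a lone pair. It therefore expected this contact to be the shorter of the two at the saddle point. The forecaster thought that N1 and O2 would both be rich in electrons, and it expected their contact to be the longer one.

Now the calculation. In its course, the path runs in one stage. The saddle point has C7-N6 at 1.72 Å and N1-O2 at 1.68 Å at the transition state. The minimum that comes next on the path shows a C7-N6 distance of 1.47 Å at the product end of the path and an N1-O2 distance of 1.48 Å. A word on the measures used for the bonds: by bond order is meant the Wiberg bond order in the IAO basis, by charge the IAO charge, at B3LYP-D3(BJ)/def2-SVP. By these measures the bond order of N1-O2 at the transition state, 0.68, is larger than that of C7-N6, 0.46. Set against the product values, C7-N6 has covered 55% of the way to its product bond order at the transition state, and N1-O2 has covered 74% of the way to its product bond order. The two former double bonds are described at the same point by a bond order of 1.12 for C7-O2 and a bond order of 1.18 for N6-N1. The charges at the start are given as N6 with a charge of 0.06 e at the reactant end of the path and N1 with a charge of -0.09 e. The calculation then gives N6 with a charge of -0.19 e at the transition state and N1 with a charge of 0.02 e.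

The remaining question is how high the saddle point lies. For the energies, what follows is electronic energy at M06-2X/def2-TZVP on geometries from B3LYP-D3(BJ)/def2-SVP in the gas phase wherever nothing else is named, with each barrier counted from the minimum at the reactant end of the path. The calculation gives a barrier of 89.8 kcal/mol in electronic energy above the minimum at the reactant end of the path at M06-2X/def2-TZVP//B3LYP-D3(BJ)/def2-SVP in the gas phase. For the whole step it gives a reaction energy of 76.8 kcal/mol in electronic energy between the minima at the two ends of the path at M06-2X/def2-TZVP//B3LYP-D3(BJ)/def2-SVP in the gas phase. As for the choice of method, on this one geometry the barrier in electronic energy above the minimum at the reactant end of the path in the gas phase comes to 90.1 kcal/mol at B3LYP-D3(BJ)/def2-SVP, 87.0 kcal/mol at ωB97M-V/def2-TZVP and 89.8 kcal/mol at M06-2X/def2-TZVP.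

The guesses can now be taken one by one. On the height: the blind forecast of 62.0 kcal/mol for the barrier in electronic energy above the minimum at the reactant end of the path at M06-2X/def2-TZVP//B3LYP-D3(BJ)/def2-SVP in the gas phase came out 27.8 kcal/mol too low. On the carbon-nitrogen contact: the blind forecast of 1.75 Å for C7-N6 at the transition state came out 0.03 Å too long, which counts as a hit. On the nitrogen-oxygen contact: the forecast of 1.85 Å for N1-O2 came out 0.17 Å too long. On the place of the saddle point along the path: the blind forecast that the transition state would be late holds: the saddle point is late.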